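Which bonds change in the step `N/[CH:4]=[C:6](\N)C[CH:1]=[O:5]>>N[C@@H:4]1[O:5][C@H:1]2C[C@:6]21N`, and what barrier does it have? The bonds change in a ring of four reacting atoms at the saddle point, made up of C1, O5, C4 and C6. A carbon-carbon bond forms, a carbon-oxygen bond forms, a carbon-carbon double bond becomes a single bond and a carbon-oxygen double bond becomes a single bond: this step and the other members of its class, steps that start from one molecule, taken from a public data set and computed anew, share this pattern of bonds. For the class it counts which bonds change and which of them share an atom, nothing else in the molecule; no member has more than 9 non-hydrogen atoms. The reactant is an open chain of four carbons that ends in an aldehyde group. C4 and C6 are the two ends of its carbon-carbon double bond, C1 and O5 are the carbon and oxygen of the aldehyde group, and a methylene group links C6 to C1. C4 carries an amino group and a hydrogen, C6 carries another amino group, and C1 carries a hydrogen. The C6-C1 bond forms between the alkene carbon that bears the methylene group and the aldehyde carbon. The C4-O5 bond forms between the other alkene carbon and the aldehyde oxygen. C6-C4 drops to a single bond and C1-O5 drops to a single bond. The product is bicyclic: the new C6-C1 bond closes a cyclopropane ring with the methylene carbon and is shared with a new oxetane ring, in which O5 links C1 and C4. C4 now bears O5 beside its amino group and hydrogen, and C6 is bonded to C1, C4, the methylene carbon and its amino group. In this class one molecule passes through the saddle point; its barriers here are measured from the minimum at the reactant end of the path, at B3LYP-D3(BJ)/def2-SVP, gas phase, on that level's own geometries and harmonic frequencies. To the electronic barrier is added the change in zero-point energy, the energy that a molecule's vibrations keep even at absolute zero. With zero-point energy the barrier of this step reads 54.6 kcal/mol, in electronic energy 54.9 kcal/mol: they differ by the correction, -0.3 kcal/mol. Over 107 counted steps of the class: a median correction of -1.6 kcal/mol, -2.5 kcal/mol to -1.0 kcal/mol for four in five; this step's correction lies over that range. With 1.6 kcal/mol taken off, the electronic barrier met the barrier with zero-point energy within 0.9 kcal/mol in at least four of five counted steps; the same serves for a further step of the class. Here: 54.9 kcal/mol less 1.6 kcal/mol leaves 53.3 kcal/mol, against 54.6 kcal/mol computed: 1.3 kcal/mol apart, outside the margin.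

How often such an estimate holds was counted on some computed cases of the class; for further cases it may hold less often.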